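Note to self, one step to keep straight: `Cc1cccc[n:8]1.C/C=C/[CH2:2][Br:5]>>C/C=C/[CH2:2][n+:8]1ccccc1C.[Br-:5]`.

At first sight the forecaster thought that two neutral molecules would build charge here, with a ring nitrogen coming in at an allylic carbon and bromide leaving. Reading the drawing: N8 sits in a six-membered ring, and the ring carbon next to it bears a methyl group. C2 is a methylene end that carries Br5, and it is joined to one carbon of the carbon-carbon double bond. On the right of the arrow, N8-C2 is a new bond and C2-Br5 is lost. Partner A is `Cc1cccc[n:8]1`, which bears N8, and partner B is `C/C=C/[CH2:2][Br:5]`, which bears C2 and Br5. The step drawn here, read from left to right, is a Menshutkin-type alkylation of an azine at nitrogen by an alkyl halide.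

The forecaster reasoned that the double bond beside C2 would stabilise a partly cationic carbon at the saddle point, and that C2 should therefore be a better target than a plain primary carbon. The methyl group beside N8 was thought to help slightly by donating electrons. It was also expected to stand in the way of an approach that would have to be collinear, and that should raise the barrier against a ring lacking the methyl group. Bromide was thought to be a good leaving group, with a long, soft bond to carbon that would stretch readily. The forecaster judged that these factors would balance in one figure for the barrier.

Next, the geometry of the saddle point. The forecaster expected C2-Br5 to be stretched well beyond its normal length. It expected N8-C2 to be well beyond its final length too. The forecaster reasoned that the stretch in absolute terms would be greater in the bond to the heavier leaving atom. The forecaster concluded that the transition state would be central since charge would be created along the path.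

Now the calculation, taken one thing at a time. The path has a single stage. Start with the frontier orbitals, where the gap from the HOMO of partner A to the LUMO of partner B at B3LYP-D3(BJ)/ma-def2-SVP (with p functions on hydrogen), 5.9 eV, and the gap from the HOMO of partner B to the LUMO of partner A at B3LYP-D3(BJ)/ma-def2-SVP (with p functions on hydrogen), 6.0 eV, are about the same.

On to the energies. Unless something else is named, an energy here is an electronic energy at ωB97M-V/def2-TZVP on geometries from B3LYP-D3(BJ)/ma-def2-SVP (with p functions on hydrogen) in a conductor-like polarizable continuum model of acetonitrile, and a barrier is counted from the complex of the two partners; the geometries were optimised in that medium too. Across the whole step the calculation has a reaction energy in electronic energy between the minima at the two ends of the path at ωB97M-V/def2-TZVP//B3LYP-D3(BJ)/ma-def2-SVP (with p functions on hydrogen) in a conductor-like polarizable continuum model of acetonitrile that comes to -21.8 kcal/mol. Now the climb, level by level. With the saddle point and the minima on both sides kept as optimised at B3LYP-D3(BJ)/ma-def2-SVP (with p functions on hydrogen), the barrier in electronic energy above the complex of the two partners in a conductor-like polarizable continuum model of acetonitrile comes to 6.7 kcal/mol at B3LYP-D3(BJ)/ma-def2-SVP (with p functions on hydrogen), 7.8 kcal/mol at B3LYP-D3(BJ)/def2-TZVP, 13.9 kcal/mol at M06-2X/def2-TZVP, 13.4 kcal/mol at ωB97X-D/def2-TZVP and 13.9 kcal/mol at ωB97M-V/def2-TZVP. The blind forecast of 22.0 kcal/mol for the barrier in electronic energy above the complex of the two partners at ωB97M-V/def2-TZVP//B3LYP-D3(BJ)/ma-def2-SVP (with p functions on hydrogen) in a conductor-like polarizable continuum model of acetonitrile was 8.1 kcal/mol too high.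

How far does the old bond stretch? The path opens with C2-Br5 measuring 2.03 Å at the reactant end of the path, and the saddle point has C2-Br5 measuring 2.58 Å at the transition state. The forecast of 2.45 Å for C2-Br5 was 0.13 Å too short, which counts as a hit.

And how close has the incoming nitrogen come? The path closes with N8-C2 measuring 1.50 Å at the product end of the path. Back at the saddle point, the optimised structure has N8-C2 measuring 2.44 Å at the transition state. As for the new bond, the forecast of 2.15 Å for N8-C2 was 0.29 Å too short. The guess that the stretch would be greater in the bond to bromine does not hold: N8-C2 lies further beyond its final length than C2-Br5 does beyond its starting length.

Where does the charge sit? By bond order is meant the Wiberg bond order in the IAO basis, by charge the IAO charge, at B3LYP-D3(BJ)/ma-def2-SVP (with p functions on hydrogen). The leaving atom carries -0.18 e on Br5 at the reactant end of the path, and the saddle point puts -0.66 e on Br5 at the transition state there. Partner A has given up 0.16 e of charge at the transition state, and partner B has taken up 0.16 e of charge at the transition state.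

Then the bonds themselves, read through their orders. The saddle point has an N8-C2 bond order of 0.18 at the transition state and a C2-Br5 bond order of 0.40. N8-C2 has made 19% of its change in bond order, and C2-Br5 has made 55% of its change in bond order. The two forming and breaking bonds have made 37% of their change in bond order on average. The same structure carries a synchronicity of 0.52 at the transition state. The blind forecast that the transition state would be central does not hold: this is an early transition state.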